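`C[S@@+:1]([CH2:2][CH:4]=[CH2:5])[CH-:7]C#N`

C5-C7 forms and C2-S1 breaks in this reaction: `C[S@@+:1]([CH2:2][CH:4]=[CH2:5])[CH-:7]C#N>>C[S:1][C@H:7](C#N)[CH2:5][CH:4]=[CH2:2]`. The step drawn here, read from left to right, is a [2,3]-sigmatropic rearrangement of an allylic sulfonium or ammonium ylide. The reactant is a single neutral molecule that carries a pair of opposite formal charges on two bonded atoms. S1 holds the positive charge and has three carbon neighbours: a methyl group, the allyl chain through C2, and C7. C7 holds the negative charge and bears one hydrogen and a cyano group beside its bond to S1. The allyl chain runs C2, C4, C5: C2 is a methylene carbon bonded to S1, C4 bears one hydrogen, and C5 is the methylene end of the double bond C5-C4. The reactant is drawn with a defined configuration at S1. C5 and C7 have no bond between them in the reactant; they stand at the two ends of the five-atom chain C7, S1, C2, C4, C5. The methyl group stays on S1 and the cyano group stays on C7. In the same step, C5-C4 drops to a single bond and C4-C2 rises to a double bond. The product has no formal charges, and neither molecule contains a ring. New in the product are the C5-C7 bond and the double bond C4-C2, which ends in C2 as a methylene carbon. S1 is now a neutral sulfur with the methyl group and C7 as its two neighbours, and C7 bears S1, C5, the cyano group and one hydrogen, with a defined configuration as drawn. Both barriers count from the reactant at its lowest located minimum, at B3LYP-D3(BJ)/def2-SVP in the gas phase, with geometries and harmonic frequencies of that level; in this class one molecule passes through the saddle point. Zero-point energy is what a molecule's vibrations keep at absolute zero; a barrier takes in its change from starting point to saddle point. The barrier goes from 5.7 kcal/mol in electronic energy to 4.9 kcal/mol with zero-point energy: by -0.8 kcal/mol. Over 31 counted reactions of the class: a median of -0.8 kcal/mol, -1.2 kcal/mol to -0.5 kcal/mol for four in five. For a further reaction of the class: its electronic barrier less 0.8 kcal/mol, margin 0.4 kcal/mol: enough in at least four of five counted reactions. 5.7 kcal/mol less 0.8 kcal/mol leaves 4.9 kcal/mol; computed: 4.9 kcal/mol; the gap, 0.0 kcal/mol, lies inside the margin. With the geometries unchanged, a better level, ωB97M-V/def2-TZVP, gives this step an electronic barrier of 14.7 kcal/mol.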